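`C=C[C:1]#[N+:8][O-:4].CO[C:5]1=[CH:6]CCC1=O`

Notes to self on the bond bookkeeping. Two new bonds: C1-C5 forms and O4-C6 forms. No bond is broken outright. C1-N8 drops to a double bond and C5-C6 drops to a single bond, as the drawings show. The whole labelled reaction is `C=C[C:1]#[N+:8][O-:4].CO[C:5]1=[CH:6]CCC1=O>>C=C[C:1]1=[N:8][O:4][C@@H:6]2CCC(=O)[C@:5]12OC`.

Who is who. The first reactant, `C=C[C:1]#[N+:8][O-:4]`, carries a vinyl group on C1; C1 is triply bonded to N8, which has a formal positive charge, and O4 on N8 has the formal negative one. The second reactant, `CO[C:5]1=[CH:6]CCC1=O`, is a five-membered carbocycle with a ketone. C5 sits next to the carbonyl carbon and bears the methoxy group; C6 is the other alkene carbon and bears one hydrogen. In the product `C=C[C:1]1=[N:8][O:4][C@@H:6]2CCC(=O)[C@:5]12OC` a new five-membered ring holds C1, N8, O4, C6 and C5, and it shares the C5-C6 edge with the old carbocycle. C5 ends up with four non-hydrogen neighbours: C1, C6, the carbonyl carbon and the methoxy oxygen. At the transition state the reacting atoms form a ring of five atoms.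

Questions to carry along the path. How many stages does the path have? Where in the stretch of bond change does the transition state lie? How long are the two new bonds there, and what are their bond orders? How high is the barrier? At which point does each new bond reach the midpoint of its change?

Conventions, so I do not trip over them later: charges are IAO charges and bond orders are Wiberg bond orders in the IAO basis. Also, energies are given in electronic energy at B3LYP-D3(BJ)/def2-SVP in the gas phase, unless something else is named, and a barrier is counted from the complex of the two partners.

On the number of stages, the path has a single stage.

Now walk from the reactant end. The thing to look at is the top of the profile, with an eye on the two gaps that are closing, carbon to carbon and oxygen to carbon. In the calculation, 38% into the stretch of the path in which the bonds change, the electronic energy at B3LYP-D3(BJ)/def2-SVP in the gas phase stands at 21.1 kcal/mol above the complex of the two partners; C1-C5 is 2.16 Å long (bond order 0.30), O4-C6 is 2.17 Å long (0.29). This point is the saddle point itself: the transition state lies at 38% of the stretch of the path in which the bonds change. As for its character, judged by how far the bond changes have come, the transition state is early.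

The height of the climb comes out as a 21.1 kcal/mol barrier in electronic energy above the complex of the two partners at B3LYP-D3(BJ)/def2-SVP in the gas phase. A single-point energy on the same geometry yields a 23.1 kcal/mol barrier in electronic energy above the complex of the two partners at ωB97M-V/def2-TZVP//B3LYP-D3(BJ)/def2-SVP in the gas phase.

Past the top, the midpoints of the two new bonds are next. For the carbon-carbon bond, C1-C5 reaches half of its change at 51% of the stretch of the path in which the bonds change. For the oxygen-carbon bond, O4-C6 reaches half of its change at 53% of that stretch.

What do the two contacts look like further toward the product end, and where does the energy stand relative to the starting complex? Same two distances, same two bond orders to check: 73% into the stretch of the path in which the bonds change, the electronic energy at B3LYP-D3(BJ)/def2-SVP in the gas phase stands at 4.9 kcal/mol above the complex of the two partners; C1-C5 is 1.77 Å long (bond order 0.74), O4-C6 is 1.85 Å long (0.66).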